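The question is how high the barrier of the step `COc1co[c:9]([N:5]=[N+:1]=[N-:7])[n:6]1>>COc1co[c:9]2[n:5][n:1][n:7][n:6]12` stands, how far it depends on the kind of calculation, and what allowance a next step of its class needs.

The reactant `COc1co[c:9]([N:5]=[N+:1]=[N-:7])[n:6]1` is an oxazole, a five-membered ring of three carbons, one oxygen and one nitrogen. C9 is bonded to the ring oxygen and to the ring nitrogen N6, and it carries the azide group, attached through N5. N6 is also bonded to the ring carbon that bears the methoxy group. The remaining ring carbon bears one hydrogen and is bonded to the ring oxygen. The azide chain runs from N5 through N1, which has the formal positive charge, to the end atom N7, which has the formal negative charge. As drawn, from left to right, this step is an azide-tetrazole ring closure.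

One bond forms: N6-N7 joins the end of the azide chain to the ring nitrogen. No bond breaks, so the two sides hold the same atoms and the product is an isomer of the reactant. C9-N5, drawn as a single bond in the azide, gains double-bond character. C9-N6 drops to a single bond, and so does N5-N1. N1 and N7 remain bonded to each other. The methoxy group, the ring oxygen and the ring hydrogen stand outside the bonds that change.

The product `COc1co[c:9]2[n:5][n:1][n:7][n:6]12` has two five-membered rings sharing C9-N6. The new ring consists of C9, N5, N1, N7 and N6, and it holds one carbon and four nitrogens. N6 now bears three ring bonds, and the formal charges of the azide are gone.

On geometries from B3LYP-D3(BJ)/def2-SVP throughout: electronic energies in the gas phase, with barriers from the reactant at its lowest located minimum. 31.2 kcal/mol at B3LYP-D3(BJ)/def2-SVP, 28.7 kcal/mol at ωB97M-V/def2-TZVP: this step's barrier moves by -2.5 kcal/mol between the two. Its class, 355 steps computed alike, has a median of -0.4 kcal/mol for that change, with eight of ten from -1.0 kcal/mol to +0.8 kcal/mol: this step lies under the lower end of that span. The class's median move, -0.4 kcal/mol, is small: what counts on a next step of this class computed alike is the allowance: the barrier at B3LYP-D3(BJ)/def2-SVP with the median added came within 1.2 kcal/mol of the barrier at ωB97M-V/def2-TZVP in eight of ten or more of these steps. On this step itself 31.2 kcal/mol with the median added gives 30.8 kcal/mol, 2.1 kcal/mol from the 28.7 kcal/mol at ωB97M-V/def2-TZVP: outside that allowance.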